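One bond forms and three break in `O=[c:7]1[o:6][n:8][c:1](-[c:5]2ccc(-c3cccnc3)nc2)[o:2]1>>O=[C:7]=[O:6].c1cncc(-c2cc[c:5]([N:8]=[C:1]=[O:2])cn2)c1`: C5-N8 is the new bond, while C5-C1, N8-O6 and C7-O2 are lost. The step drawn here, read from left to right, is a loss of carbon dioxide from a dioxazolone to an isocyanate (the Lossen type).

What can be read from the drawing alone? The reactant carries a five-membered ring of two oxygens, one nitrogen and two carbons. The aryl group stands on C1 through C5 in the reactant and on N8 through C5 in the isocyanate. C1-O2 rises to a double bond in `O=C=Nc1ccc(-c2cccnc2)nc1`, and O6-C7 rises to a double bond in `O=C=O`.

The drawing leaves the energies open. How high is the saddle point above the reactant, and how far does that number differ from one level to the next? The saddle point and the minima on both sides were optimised at B3LYP-D3(BJ)/def2-SVP; every other level is a single point on those geometries. The level is B3LYP-D3(BJ)/def2-SVP in the gas phase and the energies are given in electronic energy, unless something else is named; a barrier is counted from the reactant at its lowest located minimum.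

The reference for all that comes next is a barrier in electronic energy above the reactant at its lowest located minimum at B3LYP-D3(BJ)/def2-SVP in the gas phase that comes to 41.9 kcal/mol. Change the basis set alone, and what stands there? The calculation has a barrier in electronic energy above the reactant at its lowest located minimum at B3LYP-D3(BJ)/def2-TZVP//B3LYP-D3(BJ)/def2-SVP in the gas phase that comes to 37.5 kcal/mol. With the basis set kept and the functional changed, the answer is a barrier in electronic energy above the reactant at its lowest located minimum at PBE0-D3(BJ)/def2-SVP//B3LYP-D3(BJ)/def2-SVP in the gas phase that comes to 49.4 kcal/mol. A third functional comes with two basis sets, and each has to be asked separately. The first of them yields a barrier in electronic energy above the reactant at its lowest located minimum at M06-2X/6-311+G(d,p)//B3LYP-D3(BJ)/def2-SVP in the gas phase that comes to 46.7 kcal/mol. The second yields a barrier in electronic energy above the reactant at its lowest located minimum at M06-2X/def2-TZVP//B3LYP-D3(BJ)/def2-SVP in the gas phase that comes to 49.4 kcal/mol. A fourth functional remains, and it brings a barrier in electronic energy above the reactant at its lowest located minimum at ωB97M-V/def2-TZVP//B3LYP-D3(BJ)/def2-SVP in the gas phase that comes to 44.6 kcal/mol.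

The other end of the step needs the same audit: where do the separate products lie against the reactant? The reference and the changed basis set supply a reaction energy of -41.7 kcal/mol in electronic energy between the separate, relaxed molecules of the two sides at B3LYP-D3(BJ)/def2-SVP in the gas phase and a reaction energy of -45.4 kcal/mol in electronic energy between the separate, relaxed molecules of the two sides at B3LYP-D3(BJ)/def2-TZVP//B3LYP-D3(BJ)/def2-SVP in the gas phase. The second functional supplies a reaction energy of -36.4 kcal/mol in electronic energy between the separate, relaxed molecules of the two sides at PBE0-D3(BJ)/def2-SVP//B3LYP-D3(BJ)/def2-SVP in the gas phase. The two basis sets of the third functional supply a reaction energy of -42.3 kcal/mol in electronic energy between the separate, relaxed molecules of the two sides at M06-2X/6-311+G(d,p)//B3LYP-D3(BJ)/def2-SVP in the gas phase and a reaction energy of -40.1 kcal/mol in electronic energy between the separate, relaxed molecules of the two sides at M06-2X/def2-TZVP//B3LYP-D3(BJ)/def2-SVP in the gas phase. The fourth functional supplies a reaction energy of -38.5 kcal/mol in electronic energy between the separate, relaxed molecules of the two sides at ωB97M-V/def2-TZVP//B3LYP-D3(BJ)/def2-SVP in the gas phase.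

One question remains: how large is the shift in the barrier from the reference to each other level, taken in the same order? In electronic energy in the gas phase, the change from B3LYP-D3(BJ)/def2-SVP to B3LYP-D3(BJ)/def2-TZVP//B3LYP-D3(BJ)/def2-SVP lowers the barrier, counted from the reactant at its lowest located minimum, by 4.4 kcal/mol. With the functional changed instead, in electronic energy in the gas phase, the change from B3LYP-D3(BJ)/def2-SVP to PBE0-D3(BJ)/def2-SVP//B3LYP-D3(BJ)/def2-SVP raises the barrier, counted from the reactant at its lowest located minimum, by 7.5 kcal/mol. The third functional needs two answers. In electronic energy in the gas phase, the change from B3LYP-D3(BJ)/def2-SVP to M06-2X/6-311+G(d,p)//B3LYP-D3(BJ)/def2-SVP raises the barrier, counted from the reactant at its lowest located minimum, by 4.8 kcal/mol. Its second basis set gets the same question, and in electronic energy in the gas phase, the change from B3LYP-D3(BJ)/def2-SVP to M06-2X/def2-TZVP//B3LYP-D3(BJ)/def2-SVP raises the barrier, counted from the reactant at its lowest located minimum, by 7.5 kcal/mol. Last comes the fourth functional, where in electronic energy in the gas phase, the change from B3LYP-D3(BJ)/def2-SVP to ωB97M-V/def2-TZVP//B3LYP-D3(BJ)/def2-SVP raises the barrier, counted from the reactant at its lowest located minimum, by 2.7 kcal/mol.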